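What can be read off the drawing before anything is claimed? The reaction as drawn is `C/[CH:7]=[CH:6]/[CH:8]=[CH:1]/Cl.CCOC(=O)C[CH:4]=[O:2]>>CCOC(=O)C[C@@H:4]1[C@H:7](C)[CH:6]=[CH:8][C@H:1](Cl)[O:2]1`. C1 carries a chlorine and C7 carries a methyl group. C4 is the aldehyde carbon, and a methylene next to it leads on to the ester group. As drawn, from left to right, this step is a hetero-Diels-Alder reaction of a diene with a heterodienophile. Which bonds have to change? Two bonds form, C7-C4 and C1-O2. C6-C8 rises to a double bond, while C7-C6, C8-C1 and C4-O2 each drop to a single bond.

What should this cost? The forecaster reasoned that the methylene insulated the carbonyl from the ester group. The forecaster judged the aldehyde only weakly activated. The forecaster argued that a carbonyl without a catalyst should be a poor partner for the diene. The climb would then be a hard one. And the payoff? The forecaster reasoned that trading pi bonds for sigma bonds should pay, but that lost diene conjugation would take back part of the gain. The forecaster expected a clearly downhill step with a weakened drive.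

One thing must be settled before any number: unless the sentence names something else, read every energy as electronic energy at ωB97M-V/def2-TZVP on geometries from B3LYP-D3(BJ)/def2-SVP in the gas phase and every barrier as measured from the separated molecules. For this saddle point the calculation finds a 25.0 kcal/mol barrier at ωB97M-V/def2-TZVP//B3LYP-D3(BJ)/def2-SVP in the gas phase, in electronic energy, above the separated molecules. The blind forecast of 27.0 kcal/mol for the barrier in electronic energy above the separated molecules at ωB97M-V/def2-TZVP//B3LYP-D3(BJ)/def2-SVP in the gas phase proved 2.0 kcal/mol too high, which counts as a hit.

Is that the barrier to quote, though? The first correction brings a 27.3 kcal/mol barrier at ωB97M-V/def2-TZVP//B3LYP-D3(BJ)/def2-SVP in the gas phase, in electronic energy with zero-point energy, above the separated molecules. The next kind of energy brings a 26.3 kcal/mol barrier at ωB97M-V/def2-TZVP//B3LYP-D3(BJ)/def2-SVP in the gas phase, in enthalpy, above the separated molecules. Then comes a 41.0 kcal/mol barrier at ωB97M-V/def2-TZVP//B3LYP-D3(BJ)/def2-SVP in the gas phase, in free energy (harmonic, 1 atm), above the separated molecules. A change of standard state leaves a 39.1 kcal/mol barrier at ωB97M-V/def2-TZVP//B3LYP-D3(BJ)/def2-SVP in the gas phase, in free energy (harmonic, 1 M), above the separated molecules. What of the soft vibrations? The treatment of low modes after Grimme gives each vibration an entropy between that of a harmonic oscillator and that of a free rotor, closer to the rotor the softer the vibration, while zero-point energy and enthalpy stay harmonic. That treatment yields a 41.8 kcal/mol barrier at ωB97M-V/def2-TZVP//B3LYP-D3(BJ)/def2-SVP in the gas phase, in free energy (low modes after Grimme, 1 atm), above the separated molecules. At the other standard state it yields a 40.0 kcal/mol barrier at ωB97M-V/def2-TZVP//B3LYP-D3(BJ)/def2-SVP in the gas phase, in free energy (low modes after Grimme, 1 M), above the separated molecules.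

How much hangs on the method? One set of structures, the saddle point and the minima on both sides as optimised at B3LYP-D3(BJ)/def2-SVP, gives a barrier in electronic energy above the separated molecules in the gas phase of 19.7 kcal/mol at B3LYP-D3(BJ)/def2-SVP, 23.7 kcal/mol at B3LYP-D3(BJ)/def2-TZVP, 25.1 kcal/mol at ωB97X-D/6-311+G(d,p), 26.9 kcal/mol at ωB97X-D/def2-TZVP and 25.0 kcal/mol at ωB97M-V/def2-TZVP. Taken one at a time, in electronic energy in the gas phase, the change from B3LYP-D3(BJ)/def2-SVP to B3LYP-D3(BJ)/def2-TZVP//B3LYP-D3(BJ)/def2-SVP raises the barrier, counted from the separated molecules, by 4.0 kcal/mol. Next, in electronic energy in the gas phase, the change from B3LYP-D3(BJ)/def2-SVP to ωB97X-D/6-311+G(d,p)//B3LYP-D3(BJ)/def2-SVP raises the barrier, counted from the separated molecules, by 5.4 kcal/mol. Finally, in electronic energy in the gas phase, the change from B3LYP-D3(BJ)/def2-SVP to ωB97X-D/def2-TZVP//B3LYP-D3(BJ)/def2-SVP raises the barrier, counted from the separated molecules, by 7.2 kcal/mol.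

What does a surrounding continuum do? Going from the gas phase to a conductor-like polarizable continuum model of acetonitrile at B3LYP-D3(BJ)/def2-SVP, in electronic energy, moves the barrier, counted from the separated molecules, by 1.0 kcal/mol: the two values count as about the same. The second model answers differently: going from the gas phase to the SMD (solvation model based on density) continuum model of acetonitrile at B3LYP-D3(BJ)/def2-SVP, in electronic energy, raises the barrier, counted from the separated molecules, by 1.6 kcal/mol. For the other solvent, going from the gas phase to a conductor-like polarizable continuum model of toluene at B3LYP-D3(BJ)/def2-SVP, in electronic energy, moves the barrier, counted from the separated molecules, by 0.6 kcal/mol: the two values count as about the same. Its second model adds this: going from the gas phase to the SMD (solvation model based on density) continuum model of toluene at B3LYP-D3(BJ)/def2-SVP, in electronic energy, raises the barrier, counted from the separated molecules, by 1.4 kcal/mol.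

Where does the step lead? The path ends with a -26.7 kcal/mol reaction energy at ωB97M-V/def2-TZVP//B3LYP-D3(BJ)/def2-SVP in the gas phase, in electronic energy, between the minima at the two ends of the path. The geometry's own method gives a -24.6 kcal/mol reaction energy at B3LYP-D3(BJ)/def2-SVP in the gas phase, in electronic energy, between the minima at the two ends of the path. The step also shows a -30.4 kcal/mol reaction energy at ωB97M-V/def2-TZVP//B3LYP-D3(BJ)/def2-SVP in the gas phase, in electronic energy, between the separate, relaxed molecules of the two sides. The blind forecast of -19.0 kcal/mol for the reaction energy in electronic energy between the separate, relaxed molecules of the two sides at ωB97M-V/def2-TZVP//B3LYP-D3(BJ)/def2-SVP in the gas phase proved 11.4 kcal/mol too high.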